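`C/[N+:6]([CH2-:9])=[CH:8]/C.COC(=O)C[C:2]#[CH:4]`

The bonds to be made are C8-C2 and C9-C4, in the reaction `C/[N+:6]([CH2-:9])=[CH:8]/C.COC(=O)C[C:2]#[CH:4]>>COC(=O)C[C:2]1=[CH:4][CH2:9][N:6](C)[C@@H:8]1C`. The step drawn here, read from left to right, is a 1,3-dipolar cycloaddition of an azomethine ylide to an alkyne.

In `C/[N+:6]([CH2-:9])=[CH:8]/C`, N6 carries the formal positive charge, a methyl group and a double bond to C8. C8 bears a methyl group and one hydrogen, and C9 is the methylene end with the formal negative charge. C8 and C9 are thus the two carbons that N6 holds between them. In `COC(=O)C[C:2]#[CH:4]`, C2 and C4 are joined by a triple bond. C4 is the terminal carbon with its hydrogen, and C2 carries the chain that ends in the ester group. The pairing is fixed by the drawing: C8 binds the carbon with the chain, and C9 binds the terminal carbon.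

Each of the two carbons on N6 is thereby tied to one of two neighbouring alkyne carbons, so a ring of five atoms closes, running N6, C8, C2, C4, C9. C8-N6 drops to a single bond. C2-C4 is drawn as a double bond in `COC(=O)C[C:2]1=[CH:4][CH2:9][N:6](C)[C@@H:8]1C`, the ester chain stays on C2 outside the ring, and C8 is drawn as a stereocentre. No atom leaves either molecule.

In what follows, by bond order is meant the Wiberg bond order in the IAO basis, by charge the IAO charge. Throughout, the level is B3LYP-D3(BJ)/def2-SVP in the gas phase and the energies are given in electronic energy, unless something else is named; a barrier is counted from the complex of the two partners.

The computed distances to watch are those between C8 and C2 and between C9 and C4: at 1% of the stretch of the path in which the bonds change the electronic energy at B3LYP-D3(BJ)/def2-SVP in the gas phase is 2.8 kcal/mol above the complex of the two partners, with C8-C2 at 2.79 Å (bond order 0.07), C9-C4 at 2.77 Å (0.08).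

Where does the transition state lie? The transition state comes at 26% of the stretch of the path in which the bonds change. In the calculation, this saddle point carries a 5.5 kcal/mol barrier above the complex of the two partners, in electronic energy at B3LYP-D3(BJ)/def2-SVP in the gas phase. Beside it stands a 6.4 kcal/mol barrier above the complex of the two partners, in electronic energy at ωB97M-V/def2-TZVP//B3LYP-D3(BJ)/def2-SVP in the gas phase.

How far have the forming bonds come at this saddle point? At the transition state the two forming bonds stand, on average, at 20% of their change in bond order; under 40% counts as early and over 60% as late, so it is early; the per cent of the stretch measures something else, the place on the way. Does either of C8-C2 and C9-C4 stand further along there? At the transition state, C9-C4 and C8-C2 are about equally far along.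

Do C8-C2 and C9-C4 change together or one after the other? Along the path C9-C4 and C8-C2 change together. C8-C2 has made half of its change by 50% of the stretch of the path in which the bonds change, and C9-C4 has made half of its change by 48% of that stretch. Along the path the bonds change in one stage.

Attention returns to the pairs C8-C2 and C9-C4: at 74% of the stretch of the path in which the bonds change the electronic energy at B3LYP-D3(BJ)/def2-SVP in the gas phase is 30.6 kcal/mol below the complex of the two partners, with C8-C2 at 1.90 Å (bond order 0.78), C9-C4 at 1.88 Å (0.83). The path goes on beyond the point at 74% of that stretch: the energy there is still 46.3 kcal/mol above the minimum at the product end of the path. The step as a whole has a -76.9 kcal/mol reaction energy between the minima at the two ends of the path, in electronic energy at B3LYP-D3(BJ)/def2-SVP in the gas phase.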